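The forecaster's first look goes to the reaction as drawn: `C/[C:3](c1ccc(Br)cc1)=[S+:2]\[O-:5].C[C:1]#[C:8]Br>>C[C@@:3]1(c2ccc(Br)cc2)[S:2][O:5][C:1](C)=[C:8]1Br`. The forecaster pictured the sulfine as a three-atom unit across C3, S2 and O5 that would add over the triple bond and close a five-membered ring. As drawn, from left to right, this step is a 1,3-dipolar cycloaddition of a sulfine (a thiocarbonyl oxide) to an alkyne. Partner A is `C/[C:3](=[S+:2]\[O-:5])c1ccc(Br)cc1`, which bears S2, C3 and O5, and partner B is `C[C:1]#[C:8]Br`, which bears C1 and C8. In partner A, C3 carries a methyl group and a bromophenyl ring and is double-bonded to S2, which carries O5. In partner B, a triple bond joins C1, which carries a methyl group, to C8, which carries bromine. Two bonds form, C3-C8 and O5-C1, and the five ring atoms of the product are C3, S2, O5, C1 and C8.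

The forecaster reasoned that C3 would become a quaternary centre and that the approach of the alkyne to this carbon would carry a cost. It expected the C3-C8 distance to stay fairly long at the transition state. The forecaster argued that the aryl group should moderate the nucleophilicity of the sulfine carbon, so that formation of C3-C8 should not be strongly advanced. The forecaster assumed that the bromine on C8 should polarize the triple bond and that C8 should be the carbon suited to accept electron density. It supposed that the methyl group on C1 should make C1 the richer terminus, which would pair with the oxygen, but that polarity is probably mistaken, as a methyl group usually enriches the far carbon, here C8. The oxygen end of the dipole was thought to be the less polarizable partner, and its bond to carbon was expected to trail. It expected O5-C1 to stand somewhat longer than C3-C8. The forecaster judged that the barrier should reflect an alkyne perturbed only by bromine and the loss of conjugation in the sulfine. The forecaster concluded that both bonds would form synchronously enough and that the exothermic closure of the ring should place the transition state centrally on the path.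

The calculation takes these questions in turn. The path runs in one stage, and the saddle point has a single imaginary frequency of 395i cm-1. Barriers are counted from the separated molecules; unless something else is named they are given in electronic energy, in the gas phase, at ωB97M-V/def2-TZVP//B3LYP-D3(BJ)/def2-SVP. For the climb to the saddle point, the calculation gives a barrier in electronic energy above the separated molecules at ωB97M-V/def2-TZVP//B3LYP-D3(BJ)/def2-SVP in the gas phase that comes to 19.9 kcal/mol. The blind forecast of 23.0 kcal/mol for the barrier in electronic energy above the separated molecules at ωB97M-V/def2-TZVP//B3LYP-D3(BJ)/def2-SVP in the gas phase was 3.1 kcal/mol too high. The whole step carries a -54.3 kcal/mol reaction energy in electronic energy between the separate, relaxed molecules of the two sides at ωB97M-V/def2-TZVP//B3LYP-D3(BJ)/def2-SVP in the gas phase.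

The geometry starts with the carbon-carbon contact. The optimised saddle point has C3-C8 at 2.29 Å at the transition state. The forecast of 2.25 Å for C3-C8 was 0.04 Å too short, which counts as a hit. On the oxygen side of the ring stands O5-C1 at 2.16 Å. The forecast of 2.40 Å for O5-C1 was 0.24 Å too long. The ring then carries C3-C8 at 1.52 Å at the product end of the path and O5-C1 at 1.36 Å.

Now the frontier orbitals. Partner A has the HOMO of partner A at -6.2 eV at B3LYP-D3(BJ)/def2-SVP and the LUMO of partner A at -2.6 eV at B3LYP-D3(BJ)/def2-SVP. Partner B has the HOMO of partner B at -6.9 eV at B3LYP-D3(BJ)/def2-SVP and the LUMO of partner B at 0.3 eV at B3LYP-D3(BJ)/def2-SVP. Between the two pairs, the gap from the HOMO of partner B to the LUMO of partner A at B3LYP-D3(BJ)/def2-SVP, 4.3 eV, is smaller than the gap from the HOMO of partner A to the LUMO of partner B at B3LYP-D3(BJ)/def2-SVP, 6.5 eV.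

Charges are IAO charges and bond orders are Wiberg bond orders in the IAO basis, at B3LYP-D3(BJ)/def2-SVP. The computed structure places a net charge of 0.00 e on partner A at the transition state and a net charge of 0.00 e on partner B at the transition state. Atom by atom, O5 carries -0.79 e on O5 at the reactant end of the path and then -0.71 e on O5 at the transition state. C1 carries -0.02 e on C1 at the reactant end of the path and then 0.06 e on C1 at the transition state.

How far have the bonds come at the saddle point? The bond order of C3-C8 at the transition state, 0.29, and that of O5-C1, 0.27, are about the same. The bonds of the two partners show a C3-S2 bond order of 1.26 at the transition state, a C8-C1 bond order of 2.40 and an S2-O5 bond order of 1.14. C3-C8 stands at 29% of its change in bond order, and O5-C1 stands at 26% of its change in bond order. In the motion across the saddle, C3-C8 makes up 57% of the stretching of the two forming bonds in the imaginary mode, and O5-C1 makes up 43% of the stretching of the two forming bonds in the imaginary mode. On average the two forming bonds stand at 27% of their change in bond order at the transition state. The blind forecast that the transition state would be central does not hold: the saddle point is early.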